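On seeing `Nc1cc[nH]c1` and `NC1=C[NH2+][C-]=C1`, the forecaster thought at once of a shift of one hydrogen between two neighbouring ring atoms. The labelled reaction is `Nc1c[nH:6][cH:8][cH:3]1>>NC1=C[NH2+:6][C-:8]=[CH:3]1`. H8 starts on C8, the ring carbon next to the ring nitrogen N6, and N6 already carries a hydrogen of its own. In the step C8-H8 breaks and N6-H8 forms. The product is drawn with a positive formal charge on N6, which now bears two hydrogens, and a negative formal charge on C8. The reacting atoms H8, C8 and N6 make up a ring of three atoms at the transition state. The amino group stands on the ring carbon joined to C3, and C3 is joined to C8.

The forecaster reasoned that the moving hydrogen would have to bridge both ring atoms while it crosses. It argued that a hydrogen with a single orbital could bond only poorly to two atoms at once, and that the angle at the carbon-nitrogen bond would be forced to compress. The cost was expected to go up further through the loss of the ring's cyclic stabilization and through the separation of charge in the product. The forecaster judged that the amino group would push electron density into the ring, so that it should do nothing to help a negative charge growing on C8. A very high barrier was therefore expected. The forecaster held that the product would lie high above the reactant, and that the transition state should then look like the charge-separated product. On the geometry the forecaster expected C8-H8 to be clearly stretched, and it expected N6-H8 to stand much closer to its final length.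

The geometry comes next. The calculation starts from C8-H8 measuring 1.09 Å at the reactant end of the path and ends at N6-H8 measuring 1.03 Å at the product end of the path. Between these two minima the path runs in one stage. At the saddle point the calculation gives 1.20 Å for N6-H8 and 1.41 Å for C8-H8 at the transition state, and the structure has a single imaginary frequency of 1451i cm-1. The motion along that mode involves both bonds to H8: of the stretching of the two forming and breaking bonds in the imaginary mode, C8-H8 makes up 54%.

How far the electrons have moved is a separate question, and for it a convention is needed: bond orders are Wiberg bond orders in the IAO basis and charges are IAO charges, at B3LYP-D3(BJ)/def2-SVP. The calculation finds N6-H8 with a bond order of 0.50 at the transition state and C8-H8 with a bond order of 0.36. In terms of progress, N6-H8 has made 57% of its change in bond order, and C8-H8 has made 63% of its change in bond order. For the pair as a whole, on average the two forming and breaking bonds stand at 60% of their change in bond order. The two ring bonds at C8 appear as N6-C8 with a bond order of 0.97 and C8-C3 with a bond order of 1.63. The charges show where the drawn formal charges begin to appear. The calculation has C8 with a charge of -0.10 e at the reactant end of the path and C8 with a charge of -0.31 e at the transition state. The migrating atom is H8 with a charge of 0.14 e at the reactant end of the path and H8 with a charge of 0.26 e at the transition state. The nitrogen is N6 with a charge of -0.21 e at the reactant end of the path and N6 with a charge of -0.21 e at the transition state.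

Now the energies can be asked for. Here energies are given in electronic energy at M06-2X/def2-TZVP//B3LYP-D3(BJ)/def2-SVP in the gas phase, unless something else is named, and a barrier is counted from the minimum at the reactant end of the path. For the climb to the saddle point the calculation gives a barrier of 85.0 kcal/mol in electronic energy above the minimum at the reactant end of the path at M06-2X/def2-TZVP//B3LYP-D3(BJ)/def2-SVP in the gas phase. The product minimum stands at a reaction energy of 69.6 kcal/mol in electronic energy between the minima at the two ends of the path at M06-2X/def2-TZVP//B3LYP-D3(BJ)/def2-SVP in the gas phase. The choice of functional can be checked as well: on this one geometry the barrier in electronic energy above the minimum at the reactant end of the path in the gas phase comes to 86.4 kcal/mol at B3LYP-D3(BJ)/def2-SVP, 83.8 kcal/mol at ωB97M-V/def2-TZVP and 85.0 kcal/mol at M06-2X/def2-TZVP.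

The guesses can now be taken one at a time. On the height of the climb, the blind forecast of 76.0 kcal/mol for the barrier in electronic energy above the minimum at the reactant end of the path at M06-2X/def2-TZVP//B3LYP-D3(BJ)/def2-SVP in the gas phase came out 9.0 kcal/mol too low. On the place of the saddle point along the path, the blind forecast that the transition state would be late holds: the transition state is late. On the new bond to nitrogen, the blind forecast of 1.22 Å for N6-H8 at the transition state came out 0.02 Å too long, which counts as a hit. On the bond to carbon, the forecast of 1.45 Å for C8-H8 came out 0.04 Å too long, which counts as a hit.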